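`O=[C:9](O)[CH:4](O)O.C=[C:6]=[CH2:2]`

Four atoms, one ring: C2, C6, C4 and C9. That ring is where the bonds change, so I start there. I trace it once: C9 to C4, C4 to C6, C6 to C2, C2 back to C9. The reaction as drawn is `O=[C:9](O)[CH:4](O)O.C=[C:6]=[CH2:2]>>C=[C:6]([CH2:2][C:9](=O)O)[CH:4](O)O`.

I read the left side. C9 carries the carbonyl oxygen and a hydroxyl group. C4 carries two hydroxyl groups and one hydrogen. C4 and C9 are joined to each other. In the other molecule, C6 is the central carbon of three in a row, with a double bond on each side, and C2 is a methylene end.

Now the right side. C6 is bonded to C4, and C2 is bonded to C9. C4 and C9 have parted. So C9 lands on C2 and C4 lands on C6. That settles the list. Two bonds form: C4-C6 and C2-C9. One bond breaks: C4-C9. C2-C6 drops to a single bond. The ring edges are C4-C9, C4-C6, C2-C9 and C2-C6, and all four appear in the list. The outer double bond at C6 stays as drawn. I commit to that list.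

I fix my conventions next. Energies are given in electronic energy at B3LYP-D3(BJ)/def2-SVP in the gas phase, unless something else is named, and a barrier is counted from the complex of the two partners. Also, bond orders are Wiberg bond orders in the IAO basis.

I follow the path now, from the reactant end. My eyes go to C4-C6, C2-C9 and C4-C9. At 2% of the stretch of the path in which the bonds change the electronic energy at B3LYP-D3(BJ)/def2-SVP in the gas phase is 31.9 kcal/mol above the complex of the two partners, with C4-C6 at 2.84 Å (bond order 0.00), C2-C9 at 2.20 Å (0.14), C4-C9 at 1.58 Å (0.89).

Now the top of the path. Where does the transition state lie? The transition state lies at 46% of the stretch of the path in which the bonds change. How high does it stand? The calculation gives a barrier of 87.7 kcal/mol in electronic energy above the complex of the two partners at B3LYP-D3(BJ)/def2-SVP in the gas phase. Beside that stands a barrier of 89.3 kcal/mol in electronic energy above the complex of the two partners at ωB97M-V/def2-TZVP//B3LYP-D3(BJ)/def2-SVP in the gas phase.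

How far have the bond changes come there? Judged by how far the bond changes have come at the transition state, 47% on average (under 40% early, over 60% late), the transition state is central; the per cent of the stretch says where it lies on the way, which is another measure.

Two new bonds are in play, and one old bond goes. Do the bonds change together or one after the other? Along the path C2-C9 changes before C4-C6, and along the path C2-C9 changes before C4-C9. The path has a single stage.

I commit to that and move on. I stay with the same three bonds, and C4-C9 is the one to watch now. At 74% of the stretch of the path in which the bonds change the electronic energy at B3LYP-D3(BJ)/def2-SVP in the gas phase is 58.1 kcal/mol above the complex of the two partners, with C4-C6 at 2.23 Å (bond order 0.60), C2-C9 at 1.50 Å (0.94), C4-C9 at 2.26 Å (0.10). At 74% of that stretch the path is not yet at its end: the energy there lies 89.9 kcal/mol above the minimum at the product end of the path. I close with a -31.8 kcal/mol reaction energy in electronic energy between the minima at the two ends of the path at B3LYP-D3(BJ)/def2-SVP in the gas phase.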